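`FC(F)(F)[c:7]1nc[cH:5][n:4][n:3]1.CC(C)(C(=O)C(F)(F)F)[C:2]#[CH:1]`

Which of C7-C1, C5-C2, C7-N3 and N4-C5 have to be made and which broken in `FC(F)(F)[c:7]1nc[cH:5][n:4][n:3]1.CC(C)(C(=O)C(F)(F)F)[C:2]#[CH:1]>>CC(C)(C(=O)C(F)(F)F)[c:2]1[cH:5]cn[c:7](C(F)(F)F)[cH:1]1.[N:4]#[N:3]`? The step drawn here, read from left to right, is a Diels-Alder reaction of a triazine or pyridazine with an alkyne in which dinitrogen leaves in the same kinetic step. From the saddle point the path followed at this level leads down to the aromatic ring and dinitrogen and passes the bicyclic adduct's geometry without stopping at a minimum.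

C7-C1 and C5-C2 are the two new bonds, each joining a ring carbon of the triazine to an alkyne carbon. C7-N3 and N4-C5 are the two bonds that break, and they release N3 and N4 from the ring.

What stands at these atoms in the two molecules? The triazine, `FC(F)(F)[c:7]1nc[cH:5][n:4][n:3]1`, is a six-membered ring of three nitrogens and three carbons. N3 and N4 are neighbours in it. C7 lies between N3 and the unlabelled ring nitrogen and bears a trifluoromethyl group. C5 lies between N4 and the unlabelled ring carbon and bears a hydrogen. The alkyne, `[CH:1]#[C:2]C(C)(C)C(=O)C(F)(F)F`, is terminal: C1 bears a hydrogen, and C2 bears a quaternary carbon. That carbon carries two methyl groups and a ketone carbonyl, and the carbonyl carbon carries a second trifluoromethyl group.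

What is new in the products? The main product, `CC(C)(C(=O)C(F)(F)F)[c:2]1[cH:5]cn[c:7](C(F)(F)F)[cH:1]1`, is a pyridine, a six-membered ring with one nitrogen. In this ring C7 bears the trifluoromethyl group, C1 and C5 bear a hydrogen each, and C2 bears the quaternary carbon. The other product is `[N:4]#[N:3]`, in which N3 and N4 are joined by a triple bond.

Counted from the separated molecules: electronic energies, gas phase, geometries from B3LYP-D3(BJ)/def2-SVP throughout. From B3LYP/def2-SVP to B3LYP-D3(BJ)/def2-SVP this step's barrier goes from 26.7 kcal/mol to 14.8 kcal/mol: by -11.9 kcal/mol. Computed alike, 296 steps of its class show a median move of -10.0 kcal/mol; the middle eight tenths reach from -11.9 kcal/mol to -8.5 kcal/mol: this step lies at the lower edge of that span. On a next step computed alike the B3LYP/def2-SVP barrier and the class's median together estimate the barrier that B3LYP-D3(BJ)/def2-SVP would give, allowance 1.9 kcal/mol: no fewer than eight of ten counted steps lay within the allowance. Left as it stands, this step's 26.7 kcal/mol at B3LYP/def2-SVP lies 11.9 kcal/mol from its barrier at B3LYP-D3(BJ)/def2-SVP; the class's median added gives a sum of 16.7 kcal/mol, 1.9 kcal/mol away: within the allowance. The 296 steps counted include this step.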